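To the forecaster, the two structures suggested at once a cycloaddition in which a three-atom unit would add across a carbon-carbon double bond in a single event. Before that reasoning is retold, the atoms need their names. The linear molecule `N#C[C:2]#[N+:7][O-:6]` carries a cyano group on C2, and C2 is joined to N7, which bears the formal positive charge, while O6 bears the negative one. The alkene `CO/[CH:9]=[CH:3]/C=O` has a methoxy group on C9 and an aldehyde group on C3. For the naming of the two molecules, partner A is `N#C[C:2]#[N+:7][O-:6]`, which bears C2, O6 and N7, and partner B is `CO/[CH:9]=[CH:3]/C=O`, which bears C3 and C9. In the product `CO[C@H:9]1[C:2](C#N)=[N:7][O:6][C@@H:3]1C=O` a five-membered ring has been made. C2-C9 forms and O6-C3 forms, and both C9 and C3 become stereocentres.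

The forecaster reasoned that the cyano group would make C2 a pronounced electrophile. It reasoned, mistakenly, that the methoxy group would push electron density onto C9, and that the aldehyde would drain density from C3; in fact the methoxy group pushes pi density onto C3, and the aldehyde drains it from C9. On that mistaken premise the main interaction was expected between C2 and C9, with O6 expected to complete the ring at C3. From this supposed match of the two molecules the forecaster expected an easy step with an uneven transition state, in which C2-C9 should already be the tighter contact and O6-C3 should still be long. The forecaster thought that the neighbouring aldehyde in its s-cis arrangement would also hamper the approach of O6. The forecaster argued that the trade of two pi bonds for two sigma bonds and a ring would release energy, so that the transition state should come early. For the barrier, the forecaster judged that additions of this kind would cost little and that the cyano and methoxy groups should bring the cost down further. It thought that the range-separated functional would push the value up again somewhat.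

The optimised saddle point has the reacting atoms in a ring of five, with the aldehyde carbonyl group s-cis to the reacting C3-C9 double bond, and it is characterised by a single imaginary frequency of 404i cm-1. The geometry comes next, beginning with the carbon-carbon contact. The calculation finds a C2-C9 distance of 2.14 Å at the transition state, against a C2-C9 distance of 1.53 Å at the product end of the path. On this contact, the blind forecast of 2.15 Å for C2-C9 at the transition state came out 0.01 Å too long, which counts as a hit. At the oxygen end of the ring the saddle point shows an O6-C3 distance of 2.31 Å, and the finished bond has an O6-C3 distance of 1.45 Å at the product end of the path. The blind forecast of 2.50 Å for O6-C3 at the transition state came out 0.19 Å too long.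

A length says where the atoms are; how much bonding has developed is a separate question and needs a definition. In what comes next, the charges are IAO charges and the bond orders are of Wiberg's kind, in the IAO basis, at B3LYP-D3(BJ)/def2-SVP. By this count, C2-C9 stands at 36% of its change in bond order at the transition state, and O6-C3 stands at 24% of its change in bond order. For the pair, the two forming bonds have made 30% of their change in bond order on average. As to where the saddle point lies on the path, the blind forecast that the transition state would be early holds: the saddle point is early. The electron count of the two fragments can be read in the same analysis: partner A has taken up 0.11 e of charge at the transition state.

What remains is the height of the saddle point, and the convention must be fixed beforehand: unless something else is named, an energy here is an electronic energy at ωB97M-V/def2-TZVP on geometries from B3LYP-D3(BJ)/def2-SVP in the gas phase, and a barrier is counted from the separated molecules. A decomposition is available at the level of the geometry, and there the 24.7 kcal/mol of electronic energy to distort partner A, the 8.6 kcal/mol of electronic energy to distort partner B and the electronic interaction energy of -19.2 kcal/mol between them add up to the barrier of 14.1 kcal/mol in electronic energy above the separated molecules at B3LYP-D3(BJ)/def2-SVP in the gas phase. Across the whole step the computed balance is a reaction energy of -39.5 kcal/mol in electronic energy between the separate, relaxed molecules of the two sides at ωB97M-V/def2-TZVP//B3LYP-D3(BJ)/def2-SVP in the gas phase. With the single-point energies the climb comes out as a barrier of 18.3 kcal/mol in electronic energy above the separated molecules at ωB97M-V/def2-TZVP//B3LYP-D3(BJ)/def2-SVP in the gas phase. Against that number, the blind forecast of 9.0 kcal/mol for the barrier in electronic energy above the separated molecules at ωB97M-V/def2-TZVP//B3LYP-D3(BJ)/def2-SVP in the gas phase came out 9.3 kcal/mol too low.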